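`C=[C:3](C)[C:6]#N.C[NH:1]C`

What does this step do to its two molecules, and how high is its barrier?

Start with what is drawn: C3 is an alkene carbon that bears a methyl group, a double bond to a methylene end and a cyano group, whose carbon is C6, while N1 bears two methyl groups and the hydrogen H1: `C=[C:3](C)[C:6]#N.C[NH:1]C>>C[N:1](C)[C:6]#N.C=[CH:3]C`. What changes in this step is this: a carbon-hydrogen bond forms, a carbon-nitrogen bond forms, a carbon-carbon bond breaks and a hydrogen-nitrogen bond breaks; the class of this step holds steps that start from two molecules, taken from a public data set and computed anew, that share one pattern of such changes with it. In the steps of one class the same bonds change and the same ones share an atom; the members have at most 10 non-hydrogen atoms.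

The first molecule, `C=[C:3](C)[C:6]#N`, is methacrylonitrile, and the second, `C[NH:1]C`, is dimethylamine. C3 carries no hydrogen in the drawing, and neither does C6. On one side, C3-C6 breaks, the single bond that ties the cyano group to the alkene carbon. On the other side, N1-H1 breaks, the one bond from N1 to hydrogen. In the same step N1-C6 forms, a bond from the amine nitrogen to the cyano carbon, and H1-C3 forms, a bond from the alkene carbon to the hydrogen. At the saddle point the reacting atoms N1, H1, C3 and C6 form a ring of four atoms. New in the products are a cyano group on N1, in `CN(C)C#N`, and a hydrogen on C3, in `C=CC`, which is propene.

In this class two molecules meet at the saddle point; level, geometries and harmonic frequencies: B3LYP-D3(BJ)/def2-SVP, gas phase; both barriers count from the separated molecules. At absolute zero the vibrations still hold energy, the zero-point energy; its change up to the saddle point corrects the electronic barrier. A correction of -2.7 kcal/mol leads from this step's barrier of 77.0 kcal/mol in electronic energy to 74.3 kcal/mol with zero-point energy. 88 steps counted for the class: a median correction of -1.9 kcal/mol, four in five between -2.9 kcal/mol and -0.5 kcal/mol; this step's correction lies inside that range. On a further step of the class take 1.9 kcal/mol off the electronic barrier and keep a margin of 1.4 kcal/mol: that held in at least four of five counted steps. Checked on this step itself: 75.1 kcal/mol from the rule, 74.3 kcal/mol from the calculation, a distance of 0.8 kcal/mol, inside the margin. This step's electronic barrier is better taken from ωB97M-V/def2-TZVP, which on the same geometries gives 85.0 kcal/mol.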